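What can I read off this ketene and this aldehyde, atom by atom, and what do the two sides of the step look like?

Begin with the groups on each molecule. In `O=[C:5]=[CH:7]Br` a bromine sits on C7, and C7 is double-bonded to C5, the central carbon of the ketene, which carries the ketene oxygen. In `COC(OC)[CH:4]=[O:3]` the aldehyde carbon C4 is double-bonded to O3, and next to C4 stands an acetal carbon with two methoxy groups. Written as one line, the step is `O=[C:5]=[CH:7]Br.COC(OC)[CH:4]=[O:3]>>COC(OC)[C@@H:4]1[C@H:7](Br)[C:5](=O)[O:3]1`.

The step drawn here, read from left to right, is a [2+2] cycloaddition of a ketene with a carbonyl compound to a beta-lactone.

The product side is one molecule, `COC(OC)[C@@H:4]1[C@H:7](Br)[C:5](=O)[O:3]1`, with a four-membered ring. Two bonds are new there. C7-C4 forms between the bromine-bearing carbon of the ketene and the aldehyde carbon. C5-O3 forms between the central carbon of the ketene and the aldehyde oxygen. No atom is lost from either reactant, and no bond is drawn as gone altogether: C7-C5 drops to a single bond, and C4-O3 drops to a single bond. In the product C5 is the carbonyl carbon of the lactone and O3 is the ring oxygen. C4 and C7 are drawn as stereocentres, each with its configuration given, and neither atom is one in the reactants.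

Everything here is at B3LYP-D3(BJ)/def2-SVP in the gas phase, the geometries and harmonic frequencies too; in this class two molecules become one; each reaction energy is the difference between the separate, relaxed molecules of the two sides: what the product side has, less what the reactant side has; 298.15 K, every species an ideal gas at 1 atm. For this step the calculation gives a reaction energy of -38.7 kcal/mol in electronic energy and of -20.6 kcal/mol in free energy: its correction is +18.1 kcal/mol. +14.6 kcal/mol is the entropy term by itself: two freely moving molecules have become one, which trades translation and rotation for vibration; beside the entropy term stands +3.5 kcal/mol of zero-point energy and thermal enthalpy. Across all classes, over 22,021 computed steps in which two molecules become one (none larger than 28 non-hydrogen atoms), around a median of +18.1 kcal/mol, four in five of the corrections lie from +16.1 kcal/mol to +19.7 kcal/mol; where no class is known, add 18.1 kcal/mol to the electronic reaction energy and keep a margin of 2.0 kcal/mol. That margin comes from the classes counted, most of them cycloadditions, and does not hold for every class: many steps that join two molecules add only about 15 kcal/mol. Set apart as this class, 383 counted steps show a median correction of +18.2 kcal/mol, with +17.1 kcal/mol to +19.0 kcal/mol for four in five; this step's own correction lies inside that range. With the class known, add 18.2 kcal/mol to a further step's electronic reaction energy to get the one in free energy, with a margin of 1.1 kcal/mol, as far as that range reaches from the median; a margin here is on the correction alone, not on the reaction energy's own accuracy. On this step the rule by the count of molecules gives -20.6 kcal/mol, which is the computed value to the tenth. Worked with the class's median, -38.7 kcal/mol plus 18.2 kcal/mol comes to -20.5 kcal/mol, 0.1 kcal/mol from the computed -20.6 kcal/mol, inside the class's margin of 1.1 kcal/mol; the nearer estimate is the coarser one.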